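The question is which bonds change in the step `C/[N+:8]([CH2-:5])=[CH:7]\C#N.CS(=O)(=O)/[CH:2]=[CH:1]/C>>CS(=O)(=O)[C@@H:2]1[C@@H:7](C#N)[N:8](C)[CH2:5][C@H:1]1C`, and what barrier the calculation gives for it. The step drawn here, read from left to right, is a 1,3-dipolar cycloaddition of an azomethine ylide to an alkene. In the azomethine ylide, a cyano group and one hydrogen sit on C7, and a methyl group sits on N8, the atom next to both reacting carbons of this molecule. C5 is a methylene end with the formal negative charge. N8 bears the formal positive charge and a double bond to C7. As drawn, the cyano group on C7 stands on the same side of that double bond as the methyl group on N8, across from C5. The alkene carries a methylsulfonyl group and one hydrogen on C2, and a methyl group and one hydrogen on C1; these two groups stand trans across the double bond. The reacting atoms are therefore the two carbons of the ylide, C5 and C7, and the two carbons of the alkene, C1 and C2. Two bonds form, C7-C2 and C5-C1, and no bond breaks. C2-C1 drops to a single bond. The transition state of this step has the exo shape. The product is a neutral five-membered ring of N8, C7, C2, C1 and C5, with three stereocentres as drawn: C2 now bears the methylsulfonyl group, C7 the cyano group and C1 the methyl group, while N8, now uncharged, keeps its methyl group and has single bonds to C5 and C7. Geometries from B3LYP-D3(BJ)/def2-SVP; on them electronic energies in the gas phase, barriers from the complex of the two partners. The two molecules first bind to a complex that lies 8.1 kcal/mol below them at M06-2X/def2-TZVP; the saddle point lies above that complex and 3.0 kcal/mol below the separated molecules: hence the barriers here count from the complex. The barrier of this step: 5.1 kcal/mol at M06-2X/def2-TZVP; 4.8 kcal/mol at ωB97M-V/def2-TZVP; the move, -0.3 kcal/mol. Of its class 308 steps are computed alike: for them that move has a median of -0.3 kcal/mol, and eight of ten lie between -0.6 kcal/mol and +0.2 kcal/mol: this step lies inside that span. The class's median move, -0.3 kcal/mol, is small: what counts on a next step of this class computed alike is the allowance: the barrier at M06-2X/def2-TZVP with the median added came within 0.5 kcal/mol of the barrier at ωB97M-V/def2-TZVP in eight of ten or more of these steps. For this step too the sum came within the allowance: 4.8 kcal/mol, 0.0 kcal/mol from its barrier at ωB97M-V/def2-TZVP; with nothing added the two barriers lie 0.3 kcal/mol apart; this step is one of the 308 steps counted.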